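In `c1cc([C:6]2=[CH:5][CH:7]=[CH:2][C@@H:9]2[SiH3:1])co1>>c1cc([C:6]2=[CH:9][C@@H:2]([SiH3:1])[CH:7]=[CH:5]2)co1`, the left-hand structure is a five-membered carbon ring with the silyl group on C9, the one saturated ring carbon. On one side C9 is bonded to C6, which carries the furan ring, and on the other side to C2, which carries a hydrogen. C6 is double-bonded to C5 and C2 to C7, and a single bond joins C5 to C7. In the right-hand structure the silyl group stands on C2, and the furan ring is still on C6. Read across the arrow, Si1-C2 forms and Si1-C9 breaks. C9-C6 rises to a double bond, and C7-C5 rises to a double bond. C2-C7 drops to a single bond, and C5-C6 drops to a single bond. The silyl group thus passes from one ring carbon to its direct neighbour; C6 is bonded to the carbon that gives the group up and has no bond to the carbon that receives it. The step drawn here, read from left to right, is a [1,5]-sigmatropic shift of a silyl group around a cyclopentadiene ring.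

The saddle point and the minima on both sides were optimised at B3LYP-D3(BJ)/def2-SVP, and each other level named here is a single point on those structures. How high is the barrier to this passage from C9 to C2, and how far does that number differ from level to level? The setting, unless another is named: electronic energy, B3LYP-D3(BJ)/def2-SVP, the gas phase, with a barrier measured from the reactant at its lowest located minimum.

The shifts come first. The opening comparison is with the level that shares the basis set of the geometry's own level. Here, from B3LYP-D3(BJ)/def2-SVP to ωB97X-D/def2-SVP//B3LYP-D3(BJ)/def2-SVP the barrier, counted from the reactant at its lowest located minimum, moves by 0.5 kcal/mol: the two values count as about the same; both barriers are in electronic energy in the gas phase. Two levels with other basis sets remain. For the first of them, from B3LYP-D3(BJ)/def2-SVP to ωB97M-V/def2-TZVP//B3LYP-D3(BJ)/def2-SVP the barrier, counted from the reactant at its lowest located minimum, falls by 1.8 kcal/mol; both barriers are in electronic energy in the gas phase. For the second, from B3LYP-D3(BJ)/def2-SVP to M06-2X/6-311+G(d,p)//B3LYP-D3(BJ)/def2-SVP the barrier, counted from the reactant at its lowest located minimum, falls by 1.8 kcal/mol; both barriers are in electronic energy in the gas phase.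

What, then, are the barriers themselves? The level of the geometry gives a barrier of 15.6 kcal/mol at B3LYP-D3(BJ)/def2-SVP in the gas phase, in electronic energy, above the reactant at its lowest located minimum. The first single point gives a barrier of 15.1 kcal/mol at ωB97X-D/def2-SVP//B3LYP-D3(BJ)/def2-SVP in the gas phase, in electronic energy, above the reactant at its lowest located minimum. Next in the same order stands a barrier of 13.8 kcal/mol at ωB97M-V/def2-TZVP//B3LYP-D3(BJ)/def2-SVP in the gas phase, in electronic energy, above the reactant at its lowest located minimum. The last of the series is a barrier of 13.8 kcal/mol at M06-2X/6-311+G(d,p)//B3LYP-D3(BJ)/def2-SVP in the gas phase, in electronic energy, above the reactant at its lowest located minimum.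

Reactant and product hold the same atoms and differ in the carbon that bears the silyl group and in the placing of the ring double bonds, so the energy between them is a question of its own. How large is it at each level? The level of the geometry gives a 1.6 kcal/mol reaction energy at B3LYP-D3(BJ)/def2-SVP in the gas phase, in electronic energy, between the reactant and the product, each at its lowest located minimum. The first single point gives a 1.2 kcal/mol reaction energy at ωB97X-D/def2-SVP//B3LYP-D3(BJ)/def2-SVP in the gas phase, in electronic energy, between the reactant and the product, each at its lowest located minimum. Next stands a 0.8 kcal/mol reaction energy at ωB97M-V/def2-TZVP//B3LYP-D3(BJ)/def2-SVP in the gas phase, in electronic energy, between the reactant and the product, each at its lowest located minimum. The series closes with a 1.3 kcal/mol reaction energy at M06-2X/6-311+G(d,p)//B3LYP-D3(BJ)/def2-SVP in the gas phase, in electronic energy, between the reactant and the product, each at its lowest located minimum.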